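In `CCC(=O)c1ccccc1-[c:5]1[n:7][n:4][n:6](C)[n:8]1>>CCC(=O)c1ccccc1[C:5]#[N+:8][N-:6]C.[N:7]#[N:4]`, which bonds have to change, and what is the barrier of this step?

Two bonds have to break, C5-N7 and N6-N4, and two others, C5-N8 and N4-N7, gain bond order. As drawn, from left to right, this step is a loss of dinitrogen from a 2,5-disubstituted tetrazole to a nitrile imine.

Take the reactant, `CCC(=O)c1ccccc1-[c:5]1[n:7][n:4][n:6](C)[n:8]1`, atom by atom. Its tetrazole is a five-membered ring of one carbon and four nitrogens, running C5, N7, N4, N6, N8 and back to C5. N6 carries a methyl group, and it is the only ring nitrogen with a substituent. C5 carries a benzene ring, and the benzene carbon next to that attachment bears a propanoyl group, a ketone carbonyl with an ethyl group on it. None of the bonds of that ketone stands among those that change.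

Inside the tetrazole, N7 and N4 are neighbours, and each has one further ring bond: N7 to C5, N4 to N6. Those are the two bonds that break, so the pair N7 and N4 leaves the ring as one piece of two atoms. N8 stands between C5 and N6 and keeps its links to both.

What is new in `CCC(=O)c1ccccc1[C:5]#[N+:8][N-:6]C` is an open chain in place of the ring: C5 is triply bonded to N8, with a positive formal charge on N8 and a negative one on N6, which still bears the methyl group. The other product is `[N:7]#[N:4]`, with N7 and N4 joined by a triple bond.

The geometries come from B3LYP-D3(BJ)/def2-SVP; the barriers, electronic energies in the gas phase, count from the reactant at its lowest located minimum. The barrier of this step: 45.4 kcal/mol at B3LYP-D3(BJ)/def2-SVP; 41.5 kcal/mol at B3LYP-D3(BJ)/def2-TZVP; the move, -3.9 kcal/mol. The class's own record, 171 steps computed alike: a median move of -3.5 kcal/mol, eight of ten from -3.8 kcal/mol to -3.1 kcal/mol: this step lies under the lower end of that span. Add the class's median to a barrier at B3LYP-D3(BJ)/def2-SVP: in eight of ten or more of these steps the sum lay within 0.4 kcal/mol of the barrier at B3LYP-D3(BJ)/def2-TZVP; on a next step of the class allow for as much. On this step itself 45.4 kcal/mol with the median added gives 41.9 kcal/mol, 0.4 kcal/mol from the 41.5 kcal/mol at B3LYP-D3(BJ)/def2-TZVP: within that allowance; the allowance is the longer of the span's two sides, so a step beyond the span's nearer end can still lie within the allowance; taken as it is, the barrier at B3LYP-D3(BJ)/def2-SVP misses that at B3LYP-D3(BJ)/def2-TZVP by 3.9 kcal/mol; this step is one of the 171 steps counted.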